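The forecaster thought first of the terminal carbon of the isocyanide. The reaction as drawn is `Fc1ccc([N+:2]#[C-:6])cc1.CO[c:9]1[n:4][n:3][c:5](OC)[n:7][n:11]1>>CO[C@@:9]12/[C:6](=[N:2]\c3ccc(F)cc3)[C@@:5](OC)([N:3]=[N:4]1)[N:7]=[N:11]2`. As drawn, from left to right, this step is a [4+1] cycloaddition of an isocyanide to a 1,2,4,5-tetrazine. Partner A is `[C-:6]#[N+:2]c1ccc(F)cc1`, which bears N2 and C6, and partner B is `CO[c:9]1[n:4][n:3][c:5](OC)[n:7][n:11]1`, which bears N3, N4, C5, N7, C9 and N11.

The six-membered ring of partner B carries a methoxy group on each of its two carbons, C5 and C9, and its four nitrogens stand in two adjacent pairs, N3 with N4 and N7 with N11. Two bonds form, C6-C9 and C6-C5, and C6 links C5 and C9 across the ring. In the drawn product, N3-N4 and N11-N7 are double bonds, C6 is joined to N2 by a double bond, and N2 bears the fluorophenyl group.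

The forecaster reasoned that C6 would act as a nucleophile through its lone pair and as an acceptor through its empty orbital. The forecaster expected the lone pair to attack one ring carbon while the second bond lagged. It reasoned that the two methoxy groups gave no electronic reason to favour either carbon. It concluded that any difference between the two bonds would come from the isocyanide alone. It judged by convention that C6-C5 would be the shorter of the two and that C6-C9 would be noticeably longer.

For the height of the barrier, the forecaster argued that the methoxy donors would weaken the tetrazine as an electrophile and would raise the barrier. It thought that the aryl isocyanide would be a moderately good carbon nucleophile. It also inferred that the ring nitrogens would stay conjugated as two azo units at the transition state. It concluded that the barrier would come from balancing the donor effect against the ease of isocyanide additions. The transition state should sit at an intermediate stage, with both forming bonds still stretched relative to the product.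

The optimised saddle point has a single imaginary frequency of 228i cm-1. In that mode, of the stretching of the two forming bonds in the imaginary mode, C6-C9 makes up 48%.

The bond to C9 comes up now. The path ends with C6-C9 measuring 1.58 Å at the product end of the path, and the saddle point has C6-C9 measuring 1.96 Å at the transition state. The forecast of 2.55 Å for C6-C9 came out 0.59 Å too long.

The bond to C5 is next. The path ends with C6-C5 measuring 1.58 Å at the product end of the path, and the saddle point has C6-C5 measuring 1.94 Å at the transition state. The forecast of 2.05 Å for C6-C5 came out 0.11 Å too long, which counts as a hit. Side by side, C6-C9 at the transition state, 1.96 Å, and C6-C5, 1.94 Å, are about the same.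

How far have these two bonds come? Bond orders are Wiberg bond orders in the IAO basis and charges are IAO charges, at B3LYP-D3(BJ)/def2-SVP. C6-C9 has covered 51% of the way to its product bond order at the transition state, and C6-C5 has covered 52% of the way to its product bond order. The two forming bonds have made 51% of their change in bond order on average. The blind forecast that the transition state would be central holds: this is a central transition state. C6-C5 and C6-C9 are about equally far along at the transition state, with a synchronicity of 0.99 at the transition state. The two bonds are thus more nearly in step than in the blind forecast, which had one lagging noticeably behind the other.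

The rest of the ring can be read in the same way. The two nitrogen pairs show a bond order of 1.57 for N11-N7 at the transition state and a bond order of 1.64 for N3-N4. Around C9 the ring bonds stand at a bond order of 1.15 for C9-N11 and a bond order of 1.11 for C9-N4. Around C5 the values are a bond order of 1.15 for N7-C5 and a bond order of 1.11 for C5-N3. The isocyanide unit has a bond order of 2.37 for C6-N2. At C6 the path opens with a charge of -0.11 e on C6 at the reactant end of the path and reaches a charge of 0.09 e on C6 at the transition state. On the frontier orbitals of the two partners, the gap from the HOMO of partner B to the LUMO of partner A at B3LYP-D3(BJ)/def2-SVP, 4.9 eV, is larger than the gap from the HOMO of partner A to the LUMO of partner B at B3LYP-D3(BJ)/def2-SVP, 4.3 eV.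

Energies come next. Unless something else is named, an energy here is an enthalpy at ωB97M-V/def2-TZVP on geometries from B3LYP-D3(BJ)/def2-SVP in the gas phase and a barrier is counted from the complex of the two partners. On the distortion of the two partners, the electronic distortion energy of partner B at B3LYP-D3(BJ)/def2-SVP in the gas phase, 38.3 kcal/mol, is larger than that of partner A, 0.1 kcal/mol. Against this stands an electronic interaction energy of -20.5 kcal/mol between the two distorted partners at the transition state at B3LYP-D3(BJ)/def2-SVP in the gas phase. The 0.1 kcal/mol of electronic energy to distort partner A, the 38.3 kcal/mol of electronic energy to distort partner B and the electronic interaction energy of -20.5 kcal/mol between them add up to the barrier of 17.9 kcal/mol in electronic energy above the separated molecules at B3LYP-D3(BJ)/def2-SVP in the gas phase. The step as a whole comes with a reaction energy of 10.1 kcal/mol at ωB97M-V/def2-TZVP//B3LYP-D3(BJ)/def2-SVP in the gas phase, in enthalpy, between the minima at the two ends of the path. The climb to the saddle point comes out as a 27.1 kcal/mol barrier at ωB97M-V/def2-TZVP//B3LYP-D3(BJ)/def2-SVP in the gas phase, in enthalpy, above the complex of the two partners. The blind forecast of 21.0 kcal/mol for the barrier in enthalpy above the complex of the two partners at ωB97M-V/def2-TZVP//B3LYP-D3(BJ)/def2-SVP in the gas phase came out 6.1 kcal/mol too low.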